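`Fc1ccc([CH2:2]/[CH:5]=[CH:6]\[CH:10]=[CH:11]/[CH:3]=[CH2:4])cc1>>Fc1ccc(/[CH:2]=[CH:5]/[CH:6]=[CH:10]\[CH:11]=[CH:3]/[CH3:4])cc1`

`c1ccc(C[CH2:2]/[CH:5]=[CH:6]\[CH:10]=[CH:11]/[CH:3]=[CH2:4])cc1>>c1ccc(C/[CH:2]=[CH:5]/[CH:6]=[CH:10]\[CH:11]=[CH:3]/[CH3:4])cc1`

One class holds both reactions shown: taken from left to right as drawn, either one is a [1,7]-sigmatropic hydrogen shift.

One group on C2 is changed between the two reactions: the 4-fluorophenyl member carries a 4-fluorophenyl ring there, and the benzyl member carries a benzyl group. On the left-hand side of each reaction stands an open chain of seven carbon atoms, in the sequence C2, C5, C6, C10, C11, C3, C4; C2 is a methylene carbon that bears H2, and C4 is a methylene end. On the right-hand side stands an isomer with the same chain sequence, in which C4 is a methyl end that bears the former H2. The C4-H2 bond is new on the right-hand side, and the C2-H2 bond is gone. C2-C5, C6-C10 and C11-C3 each rise to a double bond, while C5-C6, C10-C11 and C3-C4 each drop to a single bond. In both members the changed group stands on C2 on each side, so it sits on an atom whose bonds change. In the 4-fluorophenyl member the ring is bonded directly to C2. In the benzyl member a methylene carbon stands between C2 and the phenyl ring.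

Two reaction energies within 1.0 kcal/mol of each other are too close to call; otherwise the more negative one is named as the lower; reactants and products keep the structures optimised at B3LYP-D3(BJ)/def2-SVP, at whichever level their energy is computed; neither the kind of energy nor the medium changes: each number is an electronic reaction energy in the gas phase; one definition serves both members: right-hand side less left-hand side, taken between the reactant and the product, each at its lowest located minimum.

The 4-fluorophenyl member's reaction energy at B3LYP-D3(BJ)/def2-SVP amounts to -7.8 kcal/mol, the benzyl member's to -1.9 kcal/mol, so that the 4-fluorophenyl member lies 5.9 kcal/mol lower.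

At ωB97M-V/def2-TZVP, -4.7 kcal/mol is computed as the reaction energy of the 4-fluorophenyl member, -1.6 kcal/mol as that of the benzyl member; the 4-fluorophenyl member's reaction energy is the lower of the two, by 3.1 kcal/mol.

Run the benzyl member's reaction forwards and the 4-fluorophenyl member's backwards, on paper: the energy of that exchange is the benzyl member's reaction energy less the 4-fluorophenyl member's.

Between B3LYP-D3(BJ)/def2-SVP and ωB97M-V/def2-TZVP the shifts in reaction energy are +3.1 kcal/mol for the 4-fluorophenyl member, +0.3 kcal/mol for the benzyl member; the difference was +5.9 kcal/mol and becomes +3.1 kcal/mol: a change of 2.8 kcal/mol.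

For this class the count runs over 164 pairs, which draw on 66 reactions: 1.2 kcal/mol is the median size of a difference's change, 0.7 kcal/mol that of a reaction energy's shift; in eight pairs out of ten the change is 2.3 kcal/mol or less; a lower member can be named at B3LYP-D3(BJ)/def2-SVP in 96 pairs: at ωB97M-V/def2-TZVP the same member is lower in 80, the other in none, and the call is too close in 16; this pair is part of that count.

Looking ahead to the next pair of this class, carry the difference at B3LYP-D3(BJ)/def2-SVP over unchanged; eight times out of ten the difference at ωB97M-V/def2-TZVP lies within 2.3 kcal/mol of that; of the 96 ranked pairs the ranking survives in 80; single reaction energies are shifted no more than differences in this class: 0.7 kcal/mol against 1.2 kcal/mol in the median; the 2.3 kcal/mol reflects how the differences scatter, not how accurate either level is.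

Carried over unchanged, this pair's difference would be off by 2.8 kcal/mol, outside the 2.3 kcal/mol allowed; the ranking is the same both times: the 4-fluorophenyl member lies lower at B3LYP-D3(BJ)/def2-SVP and at ωB97M-V/def2-TZVP.

How often such an estimate holds was counted on some computed cases of the class; for further cases it may hold less often.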